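The question: what does the barrier of the step `Clc1cccc([N:3]=[N+:6]=[N-:1])c1.C[C:9](C=O)=[CH2:2]>>C[C@@:9]1(C=O)[N:1]=[N:6][N:3](c2cccc(Cl)c2)[CH2:2]1` mean, and which values can it take?

In the azide, N3 carries the meta-chlorophenyl ring, N1 is the free terminal nitrogen and N6 stands between them. In the alkene, C9 carries a methyl group and the formyl group, while C2 is the bare methylene end of the double bond. Two new bonds, N3-C2 and N1-C9, close a five-membered ring, and C2-C9 and N3-N6 each drop to a single bond.

As drawn, from left to right, this step is a 1,3-dipolar cycloaddition of an azide to an alkene.

The forecaster reasoned that the two groups on C9 would raise the barrier somewhat. The forecaster assumed that the s-cis form of the formyl group would add a small penalty to a barrier counted from the separated molecules. The forecaster expected a clearly exothermic reaction because sigma bonds would replace pi bonds. The forecaster reasoned that lost conjugation of the formyl group and the new quaternary centre would moderate that release.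

For the answer, unless the sentence names something else, read every energy as electronic energy at ωB97M-V/def2-TZVP on geometries from B3LYP-D3(BJ)/def2-SVP in the gas phase and every barrier as measured from the separated molecules. On this footing the calculation gives a barrier of 19.8 kcal/mol in electronic energy above the separated molecules at ωB97M-V/def2-TZVP//B3LYP-D3(BJ)/def2-SVP in the gas phase. The blind forecast of 19.5 kcal/mol for the barrier in electronic energy above the separated molecules at ωB97M-V/def2-TZVP//B3LYP-D3(BJ)/def2-SVP in the gas phase was 0.3 kcal/mol too low, which counts as a hit.

The kind of energy comes next. With the zero-point term comes a barrier of 20.7 kcal/mol in electronic energy with zero-point energy above the separated molecules at ωB97M-V/def2-TZVP//B3LYP-D3(BJ)/def2-SVP in the gas phase. Enthalpy yields a barrier of 20.3 kcal/mol in enthalpy above the separated molecules at ωB97M-V/def2-TZVP//B3LYP-D3(BJ)/def2-SVP in the gas phase.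

The free energy of activation is the free energy of the saddle point minus that of the separated molecules at a chosen temperature and standard state. The harmonic treatment brings a barrier of 33.0 kcal/mol in free energy (harmonic, 1 atm) above the separated molecules at ωB97M-V/def2-TZVP//B3LYP-D3(BJ)/def2-SVP in the gas phase. The low-mode treatment brings a barrier of 34.1 kcal/mol in free energy (low modes after Grimme, 1 atm) above the separated molecules at ωB97M-V/def2-TZVP//B3LYP-D3(BJ)/def2-SVP in the gas phase. Moving the standard state leads to a barrier of 31.1 kcal/mol in free energy (harmonic, 1 M) above the separated molecules at ωB97M-V/def2-TZVP//B3LYP-D3(BJ)/def2-SVP in the gas phase. The low-mode treatment on that same state leads to a barrier of 32.2 kcal/mol in free energy (low modes after Grimme, 1 M) above the separated molecules at ωB97M-V/def2-TZVP//B3LYP-D3(BJ)/def2-SVP in the gas phase.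

Then there is the level of theory: keeping the structures of the saddle point and of the minima on both sides as B3LYP-D3(BJ)/def2-SVP gave them, the barrier in electronic energy above the separated molecules in the gas phase is 13.5 kcal/mol at B3LYP-D3(BJ)/def2-SVP, 19.7 kcal/mol at B3LYP/6-31G(d), 22.4 kcal/mol at M06-2X/def2-TZVP, 16.8 kcal/mol at PBE0-D3(BJ)/def2-TZVP and 19.8 kcal/mol at ωB97M-V/def2-TZVP. Level by level, set against B3LYP-D3(BJ)/def2-SVP, B3LYP/6-31G(d)//B3LYP-D3(BJ)/def2-SVP raises the barrier, counted from the separated molecules, by 6.2 kcal/mol; both barriers are in electronic energy in the gas phase. In the same way, set against B3LYP-D3(BJ)/def2-SVP, M06-2X/def2-TZVP//B3LYP-D3(BJ)/def2-SVP raises the barrier, counted from the separated molecules, by 8.9 kcal/mol; both barriers are in electronic energy in the gas phase. Likewise, set against B3LYP-D3(BJ)/def2-SVP, PBE0-D3(BJ)/def2-TZVP//B3LYP-D3(BJ)/def2-SVP raises the barrier, counted from the separated molecules, by 3.3 kcal/mol; both barriers are in electronic energy in the gas phase.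

The step ends with a reaction energy of -25.3 kcal/mol in electronic energy between the minima at the two ends of the path at ωB97M-V/def2-TZVP//B3LYP-D3(BJ)/def2-SVP in the gas phase. The path also has a reaction energy of -20.0 kcal/mol in electronic energy between the minima at the two ends of the path at B3LYP-D3(BJ)/def2-SVP in the gas phase. The step likewise has a reaction energy of -27.6 kcal/mol in electronic energy between the separate, relaxed molecules of the two sides at ωB97M-V/def2-TZVP//B3LYP-D3(BJ)/def2-SVP in the gas phase. The blind forecast of -27.0 kcal/mol for the reaction energy in electronic energy between the separate, relaxed molecules of the two sides at ωB97M-V/def2-TZVP//B3LYP-D3(BJ)/def2-SVP in the gas phase was 0.6 kcal/mol too high, which counts as a hit.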